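Can you walk me through `COC(=O)[C@@:2]12[C@](C)(OC)C[C@@H:7]([CH:1]=[CH:6]1)[O:8][C:4]2=O>>COC(=O)[C:2]1=[CH:6][CH:1]=[CH:7]C[C@@]1(C)OC.O=[C:4]=[O:8]` and tell me how far along its path the saddle point of this step lies?

Two bonds have to break, C2-C4 and C7-O8, and no bond has to be made between atoms that stand apart in the reactant. The step drawn here, read from left to right, is a retro-Diels-Alder loss of carbon dioxide from the bicyclic adduct of a 2-pyrone and an alkene.

Let us read the left-hand structure atom by atom. The reactant is a bicycle with two bridgehead carbons, C2 and C7, and three bridges of two atoms each run between them. One bridge is the alkene pair C6 and C1, with a double bond drawn between them. Another is a cyclic ester: C4 carries a carbonyl oxygen, is joined directly to C2, and reaches C7 through O8. The third bridge is a saturated pair of carbons, one bonded to C2 and bearing a methyl group and a methoxy group, the other a methylene group bonded to C7. Any two bridges, with C2 and C7, make a six-membered ring.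

Now look at what sits on the reacting atoms. C2 has three ring bonds and bears a methyl ester group as its fourth substituent, and the carbon with the methyl and methoxy groups stands right next to it. C7 bears one hydrogen, and its neighbours are O8, C1 and the methylene carbon. C6 and C1 bear one hydrogen each. C4 bears nothing beyond its carbonyl oxygen.

Take the two breaking bonds away and the one molecule becomes two. C4 and O8 leave as carbon dioxide, and O8-C4 rises to a double bond. The remaining ring consists of C2, C6, C1, C7, the methylene carbon and the carbon with the methyl and methoxy groups. In this ring C2-C6 rises to a double bond, C1-C7 rises to a double bond, and C6-C1 drops to a single bond. The product is therefore a cyclohexadiene. Its methyl ester group is still on C2, now an alkene carbon, and its methyl and methoxy groups are still on the neighbouring saturated carbon.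

A bond's progress is the share made of its change in Wiberg bond order from end to end of the path; the energies, electronic, in the gas phase, at B3LYP-D3(BJ)/def2-SVP, count from the minimum at the reactant end of the path. The step has a barrier of 29.0 kcal/mol and a reaction energy of -15.7 kcal/mol. The saddle point in numbers: C2-C4 1.87 Å (bond order 0.51) and C7-O8 2.08 Å (bond order 0.32). At the saddle point the two breaking bonds have come 54% of their way on the mean; its class, 246 steps computed alike, has a median of 54%, with eight of ten from 53% to 55%: this step lies at that median. Halved at the median of their reaction energies, -9.5 kcal/mol, these steps show a median of 54% at the saddle points of the more downhill half and of 54% in the other half: within a point of each other: in this class the two halves do not part; this step is of the more downhill half. From class to class: of the 167 classes computed alike, the third whose median reaction energies are the most downhill (-107.9 kcal/mol to -35.0 kcal/mol) has its classes' saddle points at a median of 26%, the middle third 39%, the third at the uphill end (-7.8 kcal/mol to +38.4 kcal/mol) 51%; this step's class, at -9.5 kcal/mol, is of the middle third; for related steps textbooks know this direction, the more downhill the earlier the saddle point, as the Hammond postulate. In 0 of every 100 steps of this step's class the bond that stands in C2-C4's place is further along at the saddle point than the one in C7-O8's, in 100 the other way round; in 0 the two are level or no call can be made; in this step C7-O8 is the further along. Within one point of the median of this step's class: there lie eight of ten or more of its steps, and so much a next step of the class has to allow for.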